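`O=c1o[cH:1][cH:5][cH:8][cH:2]1.C1CC1[CH:4]=[CH2:6]>>O=C1O[C@@H:1]2[CH:5]=[CH:8][C@H:2]1[C@@H:4](C1CC1)[CH2:6]2`

`O=c1o[cH:1][cH:5][cH:8][cH:2]1.c1csc([CH:4]=[CH2:6])n1>>O=C1O[C@@H:1]2[CH:5]=[CH:8][C@H:2]1[C@@H:4](c1nccs1)[CH2:6]2`

Each of the two reactions drawn here, read from left to right, is a Diels-Alder reaction of a 2-pyrone with an alkene.

One thing separates the two drawings: the group on C4 of the alkene, a cyclopropyl ring in the cyclopropyl member and a thiazol-2-yl ring in the thiazol-2-yl member. The cyclopropyl ring holds three carbons. The thiazol-2-yl ring has five atoms, three carbons, a nitrogen and a sulfur, and it is joined to C4 through the carbon that lies between the nitrogen and the sulfur. The pyrone is the same in both members: a six-membered ring of a ring oxygen, a carbonyl carbon and the four carbons C1, C5, C8 and C2, with C1 on the ring oxygen and C2 on the carbonyl carbon. Two bonds form in both reactions: C2-C4 and C1-C6, which tie the two ends of the pyrone's diene to the two alkene carbons. No bond breaks as drawn. C4-C6, C2-C8 and C5-C1 each drop to a single bond, and C8-C5 rises to a double bond. The changed group sits directly on C4, an atom that gains a new bond. Each product is a bridged bicyclic lactone: a six-membered carbon ring with one double bond, spanned by the ester bridge.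

Electronic energy and the gas phase apply to every barrier here; the geometries come from B3LYP-D3(BJ)/def2-SVP for both levels; two barriers that lie 1.0 kcal/mol or less apart count as too close to call; either member's barrier starts from the separated molecules.

The cyclopropyl member's barrier stands at 26.3 kcal/mol and the thiazol-2-yl member's at 22.5 kcal/mol at B3LYP/def2-SVP: the thiazol-2-yl member has the lower barrier, by 3.8 kcal/mol.

The cyclopropyl member comes to a barrier of 16.4 kcal/mol at B3LYP-D3(BJ)/def2-SVP, the thiazol-2-yl member to one of 11.7 kcal/mol; the thiazol-2-yl member's is the lower by 4.7 kcal/mol.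

From B3LYP/def2-SVP to B3LYP-D3(BJ)/def2-SVP the cyclopropyl member's barrier moves by -9.9 kcal/mol and the thiazol-2-yl member's by -10.8 kcal/mol; taken as the thiazol-2-yl member's barrier less the cyclopropyl member's, the gap is -3.8 kcal/mol at B3LYP/def2-SVP and -4.7 kcal/mol at B3LYP-D3(BJ)/def2-SVP, a move of 0.9 kcal/mol.

With 168 pairs of 123 reactions of this class counted, barriers move by 11.0 kcal/mol in the median, gaps by 0.8 kcal/mol, each taken without its sign; in eight of ten pairs the gap moves by 1.3 kcal/mol at most; 115 of the pairs have a gap that is called at B3LYP/def2-SVP: at B3LYP-D3(BJ)/def2-SVP the order is kept in 100 of these, turned round in 1 and too close to call in 14; this pair is among those counted.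

Should a further pair of this class come up, the gap at B3LYP-D3(BJ)/def2-SVP is usually found within 1.3 kcal/mol of the gap at B3LYP/def2-SVP; a barrier by itself moves by 11.0 kcal/mol in the median, at least twice as far as a gap (0.8 kcal/mol); these numbers are on the change of level alone, not on how true either level is.

The gap of this pair moves by 0.9 kcal/mol, which lies within the 1.3 kcal/mol that covers eight cases of ten; the thiazol-2-yl member has the lower barrier at B3LYP/def2-SVP and at B3LYP-D3(BJ)/def2-SVP alike: the order holds.

How often such an estimate holds was counted on some computed cases of the class; for further cases it may hold less often.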